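`c1coc(/[CH:5]=[CH:2]/[CH:9]=[CH2:7])c1.C/[CH:1]=[CH:6]\C=O`

The bonds to be made are C7-C6 and C5-C1, and the step as drawn is `c1coc(/[CH:5]=[CH:2]/[CH:9]=[CH2:7])c1.C/[CH:1]=[CH:6]\C=O>>C[C@@H:1]1[C@@H:5](c2ccco2)[CH:2]=[CH:9][CH2:7][C@@H:6]1C=O`. C6-C1 drops to a single bond, C2-C5 drops to a single bond and C7-C9 drops to a single bond, while C9-C2 rises to a double bond. The step drawn here, read from left to right, is a Diels-Alder reaction. Partner A is `[CH2:7]=[CH:9]/[CH:2]=[CH:5]/c1ccco1`, which bears C2, C5, C7 and C9, and partner B is `C/[CH:1]=[CH:6]\C=O`, which bears C1 and C6.

Which groups sit on the reacting atoms? C5 carries the furan ring, C1 a methyl group and C6 a formyl group, and C7 is the methylene end of partner A. The new ring of the product has six members: C1, C5, C2, C9, C7 and C6.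

How long are the new bonds at the saddle point? The transition state, exo and with the formyl group s-cis to the C6-C1 double bond, with its reacting atoms in a ring of six, has 2.20 Å for C7-C6 and 2.25 Å for C5-C1 at the transition state. For comparison, the finished bonds have a C7-C6 distance of 1.53 Å at the product end of the path and a C5-C1 distance of 1.55 Å.

How far has each new bond travelled on its way to the product? To measure that, by bond order is meant the Wiberg bond order in the IAO basis, by charge the IAO charge, at B3LYP-D3(BJ)/def2-SVP. C7-C6 has covered 38% of the way to its product bond order at the transition state, and C5-C1 has covered 38% of the way to its product bond order. C7-C6 and C5-C1 are about equally far along at the transition state, with a synchronicity of 1.00 at the transition state. The transition state is early.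

Does the path stop anywhere on the way, or does each new bond keep pace with the other? The path runs in one stage, and along the path C7-C6 and C5-C1 change together. The saddle point has a single imaginary frequency of 475i cm-1, and of the stretching of the two forming bonds in the imaginary mode, C7-C6 makes up 54%.

What has become of the double bonds of the two partners at this point? The structure shows a C6-C1 bond order of 1.38 at the transition state and a C2-C5 bond order of 1.38. Across the middle of partner A sits a C9-C2 bond order of 1.44.

Which partner gives electrons as the bonds form? Partner A has given up 0.06 e of charge at the transition state, and partner B has taken up 0.06 e of charge at the transition state.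

How high is the climb? Throughout, energies are given in electronic energy at ωB97M-V/def2-TZVP//B3LYP-D3(BJ)/def2-SVP in the gas phase and a barrier is counted from the separated molecules, unless something else is named. The calculation gives a 19.7 kcal/mol barrier at ωB97M-V/def2-TZVP//B3LYP-D3(BJ)/def2-SVP in the gas phase, in electronic energy, above the separated molecules.

What does it cost to bend each partner into shape? The electronic distortion energy of partner A at B3LYP-D3(BJ)/def2-SVP in the gas phase, 21.2 kcal/mol, is larger than that of partner B, 11.7 kcal/mol. The 21.2 kcal/mol of electronic energy to distort partner A, the 11.7 kcal/mol of electronic energy to distort partner B and the electronic interaction energy of -18.1 kcal/mol between them add up to the barrier of 14.8 kcal/mol in electronic energy above the separated molecules at B3LYP-D3(BJ)/def2-SVP in the gas phase.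

Where does the step end? The calculation puts its end at a -42.7 kcal/mol reaction energy at ωB97M-V/def2-TZVP//B3LYP-D3(BJ)/def2-SVP in the gas phase, in electronic energy, between the separate, relaxed molecules of the two sides.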